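Bonds to make and break, reading off `C[C:9]1=[C:3](c2cccc([N+](=O)[O-])c2)[CH2:6]O[CH2:7]1>>C[c:9]1[c:3](-c2cccc([N+](=O)[O-])c2)[cH:6]o[cH:7]1.[H][H]`: H6-H7 forms, while H6-C6 and C7-H7 break.

As drawn, from left to right, this step is a loss of dihydrogen from a five-membered ring (a 1,4-elimination across the ring).

Left side: one neutral molecule, a dihydrofuran, whose ring runs from the oxygen through C6, C3, C9 and C7 and back to the oxygen. C6 and C7 are the ring's two methylene carbons. C6 carries H6 and one unnamed hydrogen, and C7 carries H7 and one unnamed hydrogen. Each of these carbons gives up its named hydrogen and ends with one hydrogen. H6 and H7 start on different carbons, with the ring oxygen between those carbons, and the new H6-H7 bond joins them as a separate molecule.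

A meta-nitrophenyl group sits on C3, next door to C6, and a methyl group sits on C9, next door to C7. The nitro group carries formal charges, plus on nitrogen and minus on one oxygen, and they cancel within the group.

Right side: two molecules, dihydrogen and a furan with the methyl group and the meta-nitrophenyl group on neighbouring ring carbons. In the carbon skeleton, the double bond of the left side, C3-C9, drops to a single bond. In the Kekulé drawing of the furan, C6-C3 and C9-C7 each rise to a double bond.

Energies, geometries and harmonic frequencies alike come from B3LYP-D3(BJ)/def2-SVP, gas phase; for both reaction energies the reactant side's energy is taken off the product side's: a difference between the separate, relaxed molecules of the two sides; in this class one molecule becomes two. In electronic energy the reaction energy is 14.2 kcal/mol, with zero-point energy 6.6 kcal/mol: this step's correction comes to -7.6 kcal/mol. Every vibration keeps some energy even at absolute zero, its zero-point energy; where one molecule splits, some of its vibrations turn into translation and rotation of the two parts, which takes from the product side's zero-point energy. For the 8,144 computed steps of whatever class in which one molecule becomes two, the largest with 24 non-hydrogen atoms, the correction has a median of -3.8 kcal/mol, and four in five lie between -5.0 kcal/mol and -2.4 kcal/mol; without a class to go by, the estimate is the electronic reaction energy less 3.8 kcal/mol, give or take 1.4 kcal/mol. Narrowed to this class (210 counted steps) the median correction is -7.7 kcal/mol and four in five fall between -8.9 kcal/mol and -7.6 kcal/mol; the step told here stands at the upper end of that range. To estimate the reaction energy with zero-point energy of a further step of this class, take 7.7 kcal/mol off its electronic reaction energy and allow 1.2 kcal/mol, that range's farthest reach from its median; neither margin says how accurate a reaction energy is at this level: each measures the spread of the correction. On this step, by the count of molecules alone, 14.2 kcal/mol less 3.8 kcal/mol gives 10.4 kcal/mol, 3.8 kcal/mol from the computed 6.6 kcal/mol: outside the count's margin of 1.4 kcal/mol. With the class's median instead, 14.2 kcal/mol less 7.7 kcal/mol makes 6.5 kcal/mol, 0.1 kcal/mol away from the computed 6.6 kcal/mol, inside the class's margin of 1.2 kcal/mol; here the class's rule comes nearer.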